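What are the barrier, the lengths of the two breaking bonds and the position of the transition state for the step `C[C@@H:6]1[CH2:9][C@@H:11]2[CH:3]=[CH:2][C@H:7]1[CH:1]=[CH:5]2>>C[CH:6]=[CH2:9].[cH:11]1[cH:3][cH:2][cH:7][cH:1][cH:5]1`?

The forecaster thought that the driving force should be large because two single bonds of a rigid bicycle would be traded for an arene ring and a free alkene. The structures supply the atoms for that thought. The reactant `C[C@@H:6]1[CH2:9][C@@H:11]2[CH:3]=[CH:2][C@H:7]1[CH:1]=[CH:5]2` is a bicycle in which C3 and C2 are joined by a double bond, as are C1 and C5. C11 and C7 are the bridgeheads: each is bound to one carbon of either double bond and to one carbon of a two-carbon bridge. That bridge consists of C9, a methylene carbon attached to C11, and C6, which carries the methyl group and is attached to C7. Breaking C11-C9 and C7-C6 releases the bridge as the alkene `C=CC` and leaves the remaining ring as the arene `c1ccccc1`.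

The forecaster reasoned that so strong a driving force should place the transition state early. The forecaster argued that radical or partial positive character on the departing fragment should sit better at secondary C6 than at methylene C9. It expected C7-C6 to be the longer of the two breaking bonds at the transition state. The forecaster reasoned that the reward for breaking both bonds at once should keep the difference moderate. For the barrier, it reasoned that an arene as product should lower the climb considerably against a saturated bridge analogue, and that the methyl group on the bond it thought more advanced should shave off a little more. The forecaster concluded with one figure for the barrier and one for each breaking bond.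

The calculation comes next.

The step drawn here, read from left to right, is a retro-Diels-Alder loss of an alkene from a bicyclooctadiene to an arene.

The path has a single stage. The saddle point on this path carries a single imaginary frequency of 554i cm-1.

Unless something else is named, an energy here is an electronic energy with zero-point energy at ωB97M-V/def2-TZVP on geometries from B3LYP-D3(BJ)/def2-SVP in the gas phase, and a barrier is counted from the minimum at the reactant end of the path. Across the step the calculation gives a reaction energy of -7.6 kcal/mol in electronic energy with zero-point energy between the minima at the two ends of the path at ωB97M-V/def2-TZVP//B3LYP-D3(BJ)/def2-SVP in the gas phase. Keeping the structures of the saddle point and of the minima on both sides as B3LYP-D3(BJ)/def2-SVP gave them, the barrier in electronic energy with zero-point energy above the minimum at the reactant end of the path in the gas phase is 25.9 kcal/mol at B3LYP-D3(BJ)/def2-SVP, 25.8 kcal/mol at B3LYP-D3(BJ)/6-31G(d), 34.7 kcal/mol at ωB97X-D/def2-SVP, 32.7 kcal/mol at ωB97X-D/def2-TZVP and 32.9 kcal/mol at ωB97M-V/def2-TZVP. The blind forecast of 36.0 kcal/mol for the barrier in electronic energy with zero-point energy above the minimum at the reactant end of the path at ωB97M-V/def2-TZVP//B3LYP-D3(BJ)/def2-SVP in the gas phase lies 3.1 kcal/mol over the calculated value.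

The geometry answers the second part of the question. The two bonds that break start out with a C11-C9 distance of 1.57 Å at the reactant end of the path and a C7-C6 distance of 1.58 Å. The optimised saddle point has a C11-C9 distance of 2.07 Å at the transition state. The forecast of 2.15 Å for C11-C9 is 0.08 Å longer than the calculated value and counts as a hit. For the other breaking bond the same structure has a C7-C6 distance of 2.14 Å. The forecast of 2.30 Å for C7-C6 is 0.16 Å longer than the calculated value. C11-C9 at the transition state, 2.07 Å, is shorter than C7-C6, 2.14 Å. Of the stretching of the two breaking bonds in the imaginary mode, C11-C9 makes up 54%.

The last part of the question concerns the position of the saddle point between the two ends of the path. The charges are IAO charges and the bond orders are of Wiberg's kind, in the IAO basis, at B3LYP-D3(BJ)/def2-SVP. The bond order of C11-C9 at the transition state, 0.50, and that of C7-C6, 0.45, are about the same. Among the ring bonds, those at C11 show a bond order of 1.20 for C11-C3 at the transition state and a bond order of 1.19 for C11-C5. Those at C7 show a bond order of 1.21 for C2-C7 and a bond order of 1.21 for C7-C1. The two remaining ring bonds show a bond order of 1.67 for C3-C2 and a bond order of 1.68 for C1-C5. The link between the two bridge carbons shows a bond order of 1.39 for C6-C9.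

C11-C9 has made 48% of its change in bond order, and C7-C6 has made 52% of its change in bond order. At the transition state, C7-C6 and C11-C9 are about equally far along. On average the two breaking bonds stand at 50% of their change in bond order at the transition state. The blind forecast that the transition state would be early does not hold: the transition state is central.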